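How high is the barrier of this step, and how much does the number differ from one level of theory to the next?

Let us begin with what the drawing tells us, and then take the levels one at a time. Here is the reaction: `CC/[CH:8]=[N+:7](/C)[O-:2].COB(OC)[C:5]#[CH:6]>>CC[C@@H:8]1[N:7](C)[O:2][CH:6]=[C:5]1B(OC)OC`. On the left, C8 carries an ethyl group and one hydrogen, and a double bond joins it to N7. N7 carries a methyl group and the positive formal charge, and its neighbour O2 carries the negative one. In the partner, a triple bond joins C5 and C6. C5 carries the boron atom with its two methoxy groups, and C6 carries one hydrogen. Two bonds form, C8-C5 and O2-C6, so a five-membered ring closes in the product. In the drawing, C8-N7 drops to a single bond and C5-C6 drops to a double bond.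

As drawn, from left to right, this step is a 1,3-dipolar cycloaddition of a nitrone to an alkyne.

The saddle point and the minima on both sides were optimised at B3LYP-D3(BJ)/def2-SVP, and each of the other levels is a single point on those geometries. So, how high does the saddle point stand above the two separated molecules, and how much energy separates the two sides of the reaction?

Unless something else is named, an energy here is an electronic energy at B3LYP-D3(BJ)/def2-SVP in the gas phase and a barrier is counted from the separated molecules. The calculation arrives at a barrier of 6.1 kcal/mol in electronic energy above the separated molecules at B3LYP-D3(BJ)/def2-SVP in the gas phase. For the two sides of the step, it has a reaction energy that comes to -48.1 kcal/mol in electronic energy between the separate, relaxed molecules of the two sides at B3LYP-D3(BJ)/def2-SVP in the gas phase.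

What happens when we keep the same functional and change the basis set? On those geometries we first meet a barrier of 5.1 kcal/mol in electronic energy above the separated molecules at B3LYP-D3(BJ)/6-31G(d)//B3LYP-D3(BJ)/def2-SVP in the gas phase. Beside it stands a reaction energy that comes to -49.5 kcal/mol in electronic energy between the separate, relaxed molecules of the two sides at B3LYP-D3(BJ)/6-31G(d)//B3LYP-D3(BJ)/def2-SVP in the gas phase. On the same geometries we next meet a barrier of 10.9 kcal/mol in electronic energy above the separated molecules at B3LYP-D3(BJ)/def2-TZVP//B3LYP-D3(BJ)/def2-SVP in the gas phase. For the two sides, this one has a reaction energy that comes to -40.4 kcal/mol in electronic energy between the separate, relaxed molecules of the two sides at B3LYP-D3(BJ)/def2-TZVP//B3LYP-D3(BJ)/def2-SVP in the gas phase. As for the shift, set against B3LYP-D3(BJ)/def2-SVP, B3LYP-D3(BJ)/def2-TZVP//B3LYP-D3(BJ)/def2-SVP raises the barrier, counted from the separated molecules, by 4.8 kcal/mol; both barriers are in electronic energy in the gas phase.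

And with a different functional on the same geometries? We start with a barrier of 7.1 kcal/mol in electronic energy above the separated molecules at M06-2X/6-31G(d)//B3LYP-D3(BJ)/def2-SVP in the gas phase. The two sides then stand at a reaction energy that comes to -53.5 kcal/mol in electronic energy between the separate, relaxed molecules of the two sides at M06-2X/6-31G(d)//B3LYP-D3(BJ)/def2-SVP in the gas phase. Set against B3LYP-D3(BJ)/def2-SVP, M06-2X/6-31G(d)//B3LYP-D3(BJ)/def2-SVP moves the barrier, counted from the separated molecules, by 1.0 kcal/mol: the two values count as about the same; both barriers are in electronic energy in the gas phase.

Now we change the basis set under that functional. On those geometries the calculation comes out with a barrier of 10.3 kcal/mol in electronic energy above the separated molecules at M06-2X/6-311+G(d,p)//B3LYP-D3(BJ)/def2-SVP in the gas phase. Its counterpart for the two sides is a reaction energy that comes to -46.9 kcal/mol in electronic energy between the separate, relaxed molecules of the two sides at M06-2X/6-311+G(d,p)//B3LYP-D3(BJ)/def2-SVP in the gas phase. Set against B3LYP-D3(BJ)/def2-SVP, M06-2X/6-311+G(d,p)//B3LYP-D3(BJ)/def2-SVP raises the barrier, counted from the separated molecules, by 4.2 kcal/mol; both barriers are in electronic energy in the gas phase.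

One functional remains. Here the calculation has a barrier of 10.5 kcal/mol in electronic energy above the separated molecules at ωB97M-V/def2-TZVP//B3LYP-D3(BJ)/def2-SVP in the gas phase. With it goes a reaction energy that comes to -47.9 kcal/mol in electronic energy between the separate, relaxed molecules of the two sides at ωB97M-V/def2-TZVP//B3LYP-D3(BJ)/def2-SVP in the gas phase. Set against B3LYP-D3(BJ)/def2-SVP, ωB97M-V/def2-TZVP//B3LYP-D3(BJ)/def2-SVP raises the barrier, counted from the separated molecules, by 4.4 kcal/mol; both barriers are in electronic energy in the gas phase.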